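`C1COC([C:4]#[N+:9][N-:6][CH:1]=[CH2:2])O1`

The bond to be made is C4-C2, the multiple bonds to be reduced are C4-N9 and C1-C2, and N6-C1 has to become a double bond: `C1COC([C:4]#[N+:9][N-:6][CH:1]=[CH2:2])O1>>C1COC([C:4]2=[N:9][N:6]=[CH:1][CH2:2]2)O1`. The step drawn here, read from left to right, is a 1,5-electrocyclisation of an N-vinyl nitrile imine. The reactant is an open chain of five heavy atoms, running C4, N9, N6, C1, C2, with one substituent at its C4 end. C4 is joined to N9 by a triple bond. N9 carries the formal positive charge and N6 the formal negative charge, and a single bond links the two nitrogens as drawn. N6 bears the vinyl group through C1. C1 carries one hydrogen and is joined by a double bond to C2, a terminal methylene end with two hydrogens. C4 carries no hydrogen, and its substituent is a dioxolane ring, a saturated five-membered ring with two oxygens, attached through the ring carbon that stands between those oxygens and bears one hydrogen. No bond of that ring changes in this step. C4 and C2, the two ends of the chain, are the atoms to be linked. C4-C2 forms, so the chain closes. C1-C2 drops to a single bond, N6-C1 rises to a double bond, and C4-N9 drops from a triple bond to a double bond. The new ring in the product has five members, C4, N9, N6, C1 and C2, and neither nitrogen bears a formal charge there. C2, with its two hydrogens, now links C1 to C4, and the dioxolane ring stays on C4. Geometries from B3LYP-D3(BJ)/def2-SVP; on them electronic energies in the gas phase, barriers from the reactant at its lowest located minimum. -3.7 kcal/mol: by so much this step's barrier moves from M06-2X/def2-TZVP, 17.5 kcal/mol, to ωB97M-V/def2-TZVP, 13.8 kcal/mol. Among the 99 steps of its class computed alike the median move is -4.1 kcal/mol; between -5.1 kcal/mol and -3.7 kcal/mol lie eight of ten: this step lies at the upper edge of that span. A next step of this class computed alike: its barrier at M06-2X/def2-TZVP plus the class's median, give or take 1.0 kcal/mol, is what to expect at ωB97M-V/def2-TZVP: it held in eight of ten or more of these steps. This step's own sum, 13.4 kcal/mol, misses its barrier at ωB97M-V/def2-TZVP by 0.4 kcal/mol: within the allowance; without the median added the miss is 3.7 kcal/mol; this step is itself among the 99 steps counted.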